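I start where the forecaster started. The forecaster thought of a single shift inside a cycle of six atoms, with the ether linkage giving way as a carbon-carbon link closes at the other end.

Let me set the structures down. The reactant is `CCC/[CH:8]=[CH:4]\[O:3][CH2:1][CH:5]=[CH2:6]`. The product is `CCC[C@H:8]([CH2:6][CH:5]=[CH2:1])[CH:4]=[O:3]`. I read the changes off the drawing. O3-C1 breaks. C8-C6 forms. C4-O3 rises to a double bond, and that gives the aldehyde. C1-C5 rises to a double bond, and that gives the terminal alkene. C8-C4 drops to a single bond. C5-C6 drops to a single bond. The propyl group stands on C8. The reacting atoms O3, C4, C8, C6, C5 and C1 close a ring of six atoms at the transition state, and its shape is a chair.

Now the rest of the forecast. The forecaster reasoned that the polar ether bond would give way ahead of the making of the carbon-carbon bond, since oxygen should carry partial negative charge well. It reasoned that the allyl part would take some positive character. The forecaster therefore expected the breaking bond to be stretched only moderately, and it expected the forming bond to be still long. The propyl group was thought to loosen the transition state slightly, and the forecaster expected from it a small relief of the barrier. The ordered ring should cost rotational freedom, and that cost was expected to add to the free energy. The forecaster judged that the transition state would be neither early nor late, so its guess was central.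

I turn to the calculation, geometry to begin with. The optimised saddle point has a C8-C6 distance of 2.39 Å at the transition state. On this distance, the forecast of 2.25 Å for C8-C6 came out 0.14 Å too short, which counts as a hit. At the other end of the ring I find an O3-C1 distance of 1.93 Å. The forecast of 1.95 Å for O3-C1 came out 0.02 Å too long, which counts as a hit.

Next question: how far have the two bonds come? A convention is due here: bond orders are Wiberg bond orders in the IAO basis and charges are IAO charges, at B3LYP-D3(BJ)/def2-SVP. By that count, O3-C1 has made 54% of its change in bond order at the transition state, and C8-C6 has made 30% of its change in bond order. For the pair, the two forming and breaking bonds have made 42% of their change in bond order on average. As to where the saddle point lies, the blind forecast that the transition state would be central holds: the saddle point is central.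

What remains is the height. I need a convention for it: energies are given in free energy (low modes after Grimme, 1 M) at ωB97M-V/def2-TZVP//B3LYP-D3(BJ)/def2-SVP in the gas phase, unless something else is named, and a barrier is counted from the reactant at its lowest located minimum. The climb comes out as a barrier of 31.4 kcal/mol in free energy (low modes after Grimme, 1 M) above the reactant at its lowest located minimum at ωB97M-V/def2-TZVP//B3LYP-D3(BJ)/def2-SVP in the gas phase. For that height, the blind forecast of 27.0 kcal/mol for the barrier in free energy (low modes after Grimme, 1 M) above the reactant at its lowest located minimum at ωB97M-V/def2-TZVP//B3LYP-D3(BJ)/def2-SVP in the gas phase came out 4.4 kcal/mol too low.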